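`C/[N:1]=[CH:3]/[CH-:2][N+:6]#[C:9]c1ccc(C#N)cc1`

Look at the labels N1 and C9 in `C/[N:1]=[CH:3]/[CH-:2][N+:6]#[C:9]c1ccc(C#N)cc1>>C[n:1]1[cH:3][cH:2][n:6][c:9]1-c1ccc(C#N)cc1`: which bonds have to be made, and which broken? The step drawn here, read from left to right, is a ring closure of a C-imidoyl nitrile ylide to an imidazole.

Start with the reactant, an open chain that runs N1, C3, C2, N6, C9. N1 carries a methyl group and is double-bonded to C3. C3 and C2 each carry one hydrogen. C2 bears the formal negative charge, N6 bears the formal positive charge, and N6 is triple-bonded to C9. What sits on C9? A phenyl ring with a cyano group para to C9.

What has to be made? One bond: C9-N1 forms, joining the two ends of the chain. And what has to be broken? No bond is drawn as breaking. Write the product with localised bonds and you can read off the other changes: C3-N1 drops to a single bond, C2-C3 rises to a double bond, and C9-N6 drops from a triple to a double bond. The product is an imidazole, a five-membered ring of N1, C3, C2, N6 and C9, with no formal charges. N1 is bonded to three atoms in it: the methyl carbon, C3 and C9.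

Every barrier is taken from the reactant at its lowest located minimum; all barriers rest on electronic energies from B3LYP-D3(BJ)/def2-SVP; nothing was optimised in a solvent model: the gas-phase geometries are kept, and the energy in such a model is computed on them as they are. This step's barrier is 1.2 kcal/mol in the gas phase and 1.8 kcal/mol in a conductor-like polarizable continuum model of toluene; the shift with the change of medium is +0.6 kcal/mol. With 64 steps of this class counted, a median shift of +0.5 kcal/mol is found, and a span of +0.2 kcal/mol to +0.8 kcal/mol for eight of ten; this step, itself counted, lies within that span. Turning to a further step of this class, the barrier in the conductor-like model of toluene is estimated as the one in the gas phase plus 0.5 kcal/mol; that estimate has a margin of 0.3 kcal/mol (so far does the span reach from its median); the margin speaks of the shift alone and leaves open whether the continuum model is right; more than half of the median shift is margin here (0.3 kcal/mol of 0.5 kcal/mol): the direction carries to a further step, the size much less so. With this step's own numbers the rule reads 1.2 kcal/mol plus 0.5 kcal/mol, or 1.7 kcal/mol, while the conductor-like model of toluene gives 1.8 kcal/mol; the gap, 0.1 kcal/mol, lies inside the margin; had nothing been added, 0.6 kcal/mol would lie between the two.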